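`CC(=O)O[C:2]1=[CH:7][O:1][C:3]1(C)C>>CC(=O)O[C:2]([CH:7]=[O:1])=[C:3](C)C`

`C[C:3]1(C)[O:1][CH:7]=[C:2]1C(=O)C(F)(F)F>>C[C:3](C)=[C:2](C(=O)C(F)(F)F)[CH:7]=[O:1]`

As drawn, from left to right, either reaction is a four-electron ring opening of a 2H-oxete.

The single change between the two structures is the group on C2: an acetoxy group in the acetoxy member, bonded through its ester oxygen, and a trifluoroacetyl group in the trifluoroacetyl member, bonded through its carbonyl carbon. Each reactant is a four-membered ring of three carbons and one oxygen, with one carbon-carbon double bond. Going round the ring: O1 is bonded to C7 and C3, C7 carries the ring hydrogen and is double-bonded to C2, and C3 carries two methyl groups and is bonded to C2. In both members O1-C3 breaks, and no new bond forms between atoms that were apart. O1-C7 rises to a double bond, C2-C3 rises to a double bond, and C7-C2 drops to a single bond. C2 is no end of the breaking bond: it is next to C3, one of its ends, and both of its ring bonds change order. Each product is an open chain: C7 and O1 make an aldehyde group on C2, which is double-bonded to C3 and keeps the varied group.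

All barriers here are electronic energies in the gas phase; for either member a barrier is the height above the reactant at its lowest located minimum; a gap is called only where it is larger than 1.0 kcal/mol; no structure is optimised anew for either level: the geometries are those of B3LYP-D3(BJ)/def2-SVP.

At B3LYP/def2-SVP the barrier is 24.6 kcal/mol for the acetoxy member and 20.0 kcal/mol for the trifluoroacetyl member; between the two lies a gap of 4.6 kcal/mol, the trifluoroacetyl member being the lower.

The acetoxy member comes to a barrier of 23.7 kcal/mol at B3LYP-D3(BJ)/def2-SVP, the trifluoroacetyl member to one of 18.9 kcal/mol; between the two lies a gap of 4.8 kcal/mol, the trifluoroacetyl member being the lower.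

The barriers move by -0.9 kcal/mol for the acetoxy member and by -1.1 kcal/mol for the trifluoroacetyl member between B3LYP/def2-SVP and B3LYP-D3(BJ)/def2-SVP; with its sign, as the trifluoroacetyl member's barrier less the acetoxy member's, the gap reads -4.6 kcal/mol and then -4.8 kcal/mol: a move of 0.2 kcal/mol.

Taking the counted pairs of the class together, 368 pairs of 264 reactions, the sizes of the moves have these medians: 0.5 kcal/mol for a barrier, 0.2 kcal/mol for a gap; for eight of ten gaps the move is 0.4 kcal/mol or less; 294 of the pairs have a gap that is called at B3LYP/def2-SVP: at B3LYP-D3(BJ)/def2-SVP the order is kept in 290 of these, turned round in none and too close to call in 4; the count holds this pair too.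

As for a further pair of this class, carry the gap over from B3LYP/def2-SVP to B3LYP-D3(BJ)/def2-SVP unchanged and allow 0.4 kcal/mol, which covers eight cases of ten; the barriers themselves move at least twice as far: 0.5 kcal/mol in the median against 0.2 kcal/mol; none of these numbers says how accurate either level is.

With 0.2 kcal/mol, the move of this pair's gap lies within the 0.4 kcal/mol that eight of ten keep; the order of the two holds, with the trifluoroacetyl member the lower at B3LYP/def2-SVP as at B3LYP-D3(BJ)/def2-SVP.

How often such an estimate holds was counted on some computed cases of the class; for further cases it may hold less often.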